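Here is what we have on the board, `C[C:4]#[N+:1][CH-:2][C:8](C(F)(F)F)=[CH2:3]>>C[C:4]1=[N:1][CH:2]=[C:8](C(F)(F)F)[CH2:3]1`, and we start with the groups around the reacting atoms. A methyl group sits on C4, the carbon triply bonded to the formally positive N1. A trifluoromethyl group sits on C8, and C8 is double-bonded to the methylene end, C3. Between N1 and C8 stands C2, with one hydrogen and the formal negative charge.

Now we read across the arrow. C4-C3 forms, and that is the one new bond we have to make. The product holds a five-membered ring. Let us go along the chain as drawn: C4-N1 is triple on the left and double on the right, C8-C3 is double on the left and single on the right, and C2-C8 is single on the left and double on the right. The step drawn here, read from left to right, is a 1,5-electrocyclisation of a C-vinyl nitrile ylide.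

Before we go on, a word on our terms: bond orders are Wiberg bond orders in the IAO basis and charges are IAO charges, at B3LYP-D3(BJ)/def2-SVP. How far has the new bond come at the saddle point? What has happened by then along the chain? And what becomes of the charge on the two atoms that join?

The saddle point has a C4-C3 distance of 2.44 Å at the transition state, against a C4-C3 distance of 1.51 Å at the product end of the path. In bond order we read C4-C3 with a bond order of 0.33 at the transition state. C4-C3 has covered 25% of the way to its product bond order. Along the chain we find C2-C8 with a bond order of 1.32, C4-N1 with a bond order of 1.96 and C8-C3 with a bond order of 1.53. The link between N1 and C2 stands as C2-N1 with a bond order of 1.38.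

On the charges, C4 carries 0.00 e on C4 at the reactant end of the path and 0.08 e on C4 at the transition state. Its partner C3 carries -0.30 e on C3 at the reactant end of the path and -0.33 e on C3 at the transition state.

Where on the path does this structure lie? The saddle point is early, and the path runs in one stage.

How high is the climb, and where does the step end? Unless something else is named, an energy here is an electronic energy at B3LYP-D3(BJ)/def2-TZVP on geometries from B3LYP-D3(BJ)/def2-SVP in the gas phase, and a barrier is counted from the minimum at the reactant end of the path. The calculation gives a barrier in electronic energy above the minimum at the reactant end of the path at B3LYP-D3(BJ)/def2-TZVP//B3LYP-D3(BJ)/def2-SVP in the gas phase that comes to 12.6 kcal/mol. The step closes with a -42.1 kcal/mol reaction energy in electronic energy between the minima at the two ends of the path at B3LYP-D3(BJ)/def2-TZVP//B3LYP-D3(BJ)/def2-SVP in the gas phase. With the geometries unchanged, a better level, ωB97M-V/def2-TZVP, gives this step a reaction energy of -51.9 kcal/mol.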